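On the left of `N#CC[N:2]=[N+:1]=[N-:7].c1ccc([C:4]#[CH:5])nc1>>N#CC[n:2]1[n:1][n:7][c:4](-c2ccccn2)[cH:5]1` a cyano group stands one methylene carbon away from the azide, and a pyridine ring stands directly on the alkyne. As drawn, from left to right, this step is a 1,3-dipolar cycloaddition of an azide to an alkyne.

The first molecule, `N#CC[N:2]=[N+:1]=[N-:7]`, is a short chain: a cyano group, a methylene carbon, then the three azide nitrogens in a row. N2 is the nitrogen bonded to the methylene carbon. N1 is the middle nitrogen, with a formal positive charge, and N7 is the outer nitrogen, with a formal negative charge and no substituent. The second molecule, `[CH:5]#[C:4]c1ccccn1`, has two alkyne carbons. C4 is bonded to the pyridine ring, at the ring carbon next to the ring nitrogen. C5 is the end of the alkyne and bears one hydrogen. The cyano group and the pyridine ring are drawn alike on both sides of the reaction.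

Two bonds form in this step. N2-C5 joins the substituted end of the azide to the hydrogen-bearing end of the alkyne. N7-C4 joins the outer nitrogen of the azide to the carbon that bears the pyridine ring. C4-C5, drawn triple in the alkyne, is a ring bond on the right, and N1-N7, drawn double in the azide, is a ring bond there too.

The product, `N#CC[n:2]1[cH:5][c:4](-c2ccccn2)[n:7][n:1]1`, holds a new five-membered ring of three nitrogens and two carbons. The cyano-bearing methylene group stands on N2, the pyridine ring stands on C4, and C5 keeps its hydrogen.

Gas phase, electronic energies, barriers from the separated molecules; the geometries come from B3LYP-D3(BJ)/def2-SVP. Between B3LYP-D3(BJ)/def2-SVP and B3LYP-D3(BJ)/def2-TZVP this step's barrier moves by +3.3 kcal/mol: from 13.7 kcal/mol to 17.0 kcal/mol. Eight of ten of the 125 steps of its class computed alike show a move between +3.0 kcal/mol and +4.8 kcal/mol, with a median of +3.6 kcal/mol: this step lies inside that span. A next step of this class computed alike: its barrier at B3LYP-D3(BJ)/def2-SVP plus the class's median, give or take 1.2 kcal/mol, is what to expect at B3LYP-D3(BJ)/def2-TZVP: it held in eight of ten or more of these steps. For this step too the sum came within the allowance: 17.3 kcal/mol, 0.3 kcal/mol from its barrier at B3LYP-D3(BJ)/def2-TZVP.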